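Look at the reaction as drawn: `CC[C@]1(C(=O)OC)C[C@@H:9]2[N:2]=[N:8][C@H:6]1[CH:5]=[N:1]2>>CC[C@]1(C(=O)OC)C[CH:9]=[N:1][CH:5]=[CH:6]1.[N:8]#[N:2]`. The step drawn here, read from left to right, is a retro-Diels-Alder loss of dinitrogen from the bicyclic adduct of an azine and an alkene. What sits at the reacting atoms? C6 carries one hydrogen, N8 and C5, and its fourth neighbour is the ring carbon that bears the ethyl group and the methyl ester group. Those two groups therefore stand one atom away from C6. C9 carries one hydrogen, N2 and N1, and its fourth neighbour is a methylene group. What is the molecule on the left? It is a bicycle with C6 and C9 as bridgeheads, spanned by three bridges of two atoms each: N8 and N2, joined by a double bond; C5 and N1, also joined by a double bond; and the ester-bearing carbon with the methylene group. And on the right? You find two molecules: dinitrogen, made of N8 and N2, and a single six-membered ring with N1 as its one nitrogen atom. Which bonds are gone? C6-N8 breaks, and N2-C9 breaks. Which are new? No new pair of atoms is joined. N8-N2 rises to a triple bond, C6-C5 rises to a double bond, C9-N1 rises to a double bond, and N1-C5 drops to a single bond. A reaction energy is the difference between the separate, relaxed molecules of the two sides; electronic energies in the gas phase are used throughout; one set of geometries, optimised at B3LYP-D3(BJ)/def2-SVP, serves both levels. From B3LYP-D3(BJ)/def2-SVP to B3LYP-D3(BJ)/def2-TZVP this step's reaction energy goes from -30.4 kcal/mol to -36.5 kcal/mol; that is a shift of -6.1 kcal/mol. Over 538 counted steps of this class, the same change of level shifts the reaction energy by -5.9 kcal/mol in the median, by -6.4 kcal/mol to -5.3 kcal/mol in eight of ten; among those counted, this step lies inside that span. For a further step in this class, the class's rule gives that step's reaction energy at B3LYP-D3(BJ)/def2-TZVP as the one at B3LYP-D3(BJ)/def2-SVP less 5.9 kcal/mol; 0.6 kcal/mol is the margin, as far as that span reaches from the median; it is the shift's spread that the margin measures: how near either level comes to the true value is another matter. Worked on this step, -30.4 kcal/mol less 5.9 kcal/mol makes -36.3 kcal/mol, against -36.5 kcal/mol at B3LYP-D3(BJ)/def2-TZVP; the two values lie 0.2 kcal/mol apart, inside the margin.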